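The hydrogen member: `[CH:8]1=[CH:1][CH2:5][S:9][CH:3]=[CH:2]1>>[CH:8](/[CH:1]=[CH2:5])=[CH:2]/[CH:3]=[S:9]`. The 4-(methoxycarbonyl)phenyl member: `COC(=O)c1ccc([C:8]2=[CH:1][CH2:5][S:9][CH:3]=[CH:2]2)cc1>>COC(=O)c1ccc(/[C:8]([CH:1]=[CH2:5])=[CH:2]/[CH:3]=[S:9])cc1`. Taken from left to right as drawn, each of the two reactions is a six-electron ring opening of a 2H-thiopyran, in which the bond from sulfur to the saturated ring carbon breaks, to an open-chain thiocarbonyl compound with a cis middle double bond.

Both reactions share one core, and its atoms carry the same labels in each. The left-hand side of each is a ring of six atoms, five carbons and one sulfur, with two carbon-carbon double bonds. Around that ring, S9 is joined to C5, C5 to C1, C1 to C8, C8 to C2, C2 to C3 and C3 back to S9; the double bonds are C1-C8 and C2-C3, and C5 is the saturated ring carbon. The right-hand side of each is an open chain with a methylene end at C5 and the sulfur at the other end. S9-C5 breaks, and no new link between atoms appears. C5-C1, C8-C2 and S9-C3 each rise to a double bond, while C1-C8 and C2-C3 each drop to a single bond.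

The one group that is changed stands on C8: a hydrogen atom in the hydrogen member, a benzene ring bearing a methyl ester in the 4-(methoxycarbonyl)phenyl member. It sits on C8 on both sides, and C8 is itself an atom whose bonds change. C8 is not an end of the broken bond: C1 stands between C8 and C5, and on the left-hand side C8 lies opposite S9 across the ring. The ester group is further off, para to C8 on the benzene ring.

A difference of 1.0 kcal/mol or less is too close to call; above that, the lower reaction energy is the more negative or less positive one; the reaction energies compared are electronic ones, for the gas phase; the structures of reactants and products were optimised once, at B3LYP-D3(BJ)/def2-SVP, and both levels use them; either member's reaction energy is a difference between the reactant and the product, each at its lowest located minimum: right-hand side less left-hand side.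

At B3LYP/def2-SVP the hydrogen member shows a reaction energy of 10.7 kcal/mol, the 4-(methoxycarbonyl)phenyl member one of 13.4 kcal/mol, so that the hydrogen member lies 2.7 kcal/mol lower.

At B3LYP-D3(BJ)/def2-SVP the reaction energy of the hydrogen member is 12.9 kcal/mol and that of the 4-(methoxycarbonyl)phenyl member 14.7 kcal/mol, so that the hydrogen member lies 1.8 kcal/mol lower.

On paper, the 4-(methoxycarbonyl)phenyl member's reaction forwards and the hydrogen member's backwards add up to an exchange, whose energy is the 4-(methoxycarbonyl)phenyl member's reaction energy less the hydrogen member's.

Between B3LYP/def2-SVP and B3LYP-D3(BJ)/def2-SVP the shifts in reaction energy are +2.2 kcal/mol for the hydrogen member, +1.3 kcal/mol for the 4-(methoxycarbonyl)phenyl member; the difference was +2.7 kcal/mol and becomes +1.8 kcal/mol: a change of 0.9 kcal/mol.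

From 242 reactions of this class 263 pairs were formed and counted: one reaction energy shifts by 3.0 kcal/mol and a pair's difference by 0.3 kcal/mol (median sizes); in eight pairs out of ten the difference changes by 1.5 kcal/mol at most; 220 pairs can be ranked at B3LYP/def2-SVP, and at B3LYP-D3(BJ)/def2-SVP the ranking is unchanged in 215, reversed in none and lost, as too close, in 5; the pairs counted for the class include this pair.

If a pair is a new one of this class, the difference at B3LYP/def2-SVP is kept as the estimate at B3LYP-D3(BJ)/def2-SVP, with 1.5 kcal/mol either way covering eight cases out of ten; in 215 of the 220 ranked pairs the lower member stays the same; single reaction energies are shifted at least twice as much, 3.0 kcal/mol against 0.3 kcal/mol in the median; what is measured is the change of level, not the error of either level.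

The rule, applied to this pair, misses by 0.9 kcal/mol, within the 1.5 kcal/mol allowed; the hydrogen member stays the lower member, at B3LYP/def2-SVP and at B3LYP-D3(BJ)/def2-SVP.

How often such an estimate holds was counted on some computed cases of the class; for further cases it may hold less often.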